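In `CCC(=O)[C@:3]1(CC)[CH2:1][C:2](=O)[O:8]1>>CCC(=O)[C:3](CC)=[CH2:1].O=[C:2]=[O:8]`, what becomes of the bonds C1-C2, C3-O8, C1-C3 and O8-C2?

The step drawn here, read from left to right, is a loss of carbon dioxide from a beta-lactone ([2+2] cycloreversion to an alkene).

C1-C2 and C3-O8 are the two bonds that break, and each is a single bond in the reactant, `CCC(=O)[C@:3]1(CC)[CH2:1][C:2](=O)[O:8]1`. That reactant is a lactone with a four-membered ring. Its ring runs through C3, the methylene carbon C1, the carbonyl carbon C2 and the ester oxygen O8, in that order.

The product side holds two molecules. Between atoms that stood apart in the reactant, no bond forms. The change lies in the two remaining ring bonds. C1-C3 rises to a double bond, which gives the alkene `C=C(CC)C(=O)CC`. O8-C2 rises to a double bond, which gives carbon dioxide, `O=[C:2]=[O:8]`, where O8 and the former carbonyl oxygen are the two oxygens on C2.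

At the reacting atoms, C1 is a methylene end with two hydrogens. C3 carries an ethyl group and a propanoyl group, and in the reactant it is a stereocentre with its configuration drawn. In the alkene, C3 is a doubly bonded carbon and the stereocentre is gone. That alkene is an enone: its ketone carbonyl carbon is bonded directly to C3.

The two reaction energies told here are taken between the separate, relaxed molecules of the two sides, as the product side's energy less the reactant side's; the geometries, the harmonic frequencies and the energies all come from one level, B3LYP-D3(BJ)/def2-SVP in the gas phase; in this class one molecule becomes two. The electronic reaction energy of this step, -8.9 kcal/mol, becomes -11.1 kcal/mol with zero-point energy: the correction amounts to -2.2 kcal/mol. Zero-point energy is what vibrations hold even at absolute zero; where one molecule splits, some of its vibrations turn into translation and rotation of the two parts, which takes from the product side's zero-point energy. Across all classes, over 8,144 computed steps in which one molecule becomes two (none larger than 24 non-hydrogen atoms), around a median of -3.8 kcal/mol, four in five of the corrections lie from -5.0 kcal/mol to -2.4 kcal/mol; for a step whose class is not counted, that gives: electronic reaction energy less 3.8 kcal/mol, margin 1.4 kcal/mol. -2.6 kcal/mol is the median correction of 172 counted steps of this one class; four in five of them lie from -3.2 kcal/mol to -2.3 kcal/mol; the step told here stands over that range. The class's rule gives a further step's reaction energy with zero-point energy as its electronic reaction energy less 2.6 kcal/mol, give or take 0.6 kcal/mol, that range's farthest reach from its median; what the margin covers is the correction's spread, not the error of a reaction energy. On this step the coarser rule gives -12.7 kcal/mol against -11.1 kcal/mol computed: 1.6 kcal/mol apart, outside the coarser rule's margin of 1.4 kcal/mol. With the class known, -8.9 kcal/mol less 2.6 kcal/mol comes to -11.5 kcal/mol, which leaves 0.4 kcal/mol to the computed -11.1 kcal/mol, inside the class's margin of 0.6 kcal/mol; on this step the class's rule is the closer of the two; a step beyond the end of the class's range that lies nearer the median can still lie inside the class's margin, which is that range's longer side.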